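The structures as drawn: `c1([C@@]2(c3c4c(-c5c(cccc5)N2)ccnc4[nH]c3)C(OC)=O)cc(c([c:9]c1)OC[CH:6]=[CH2:3])F>>c1cccc2c1N[C@](C(OC)=O)(c1c[c:9]3[C@@H:6](COc3c(c1)F)[CH2:3])c1c[nH]c3c1c-2ccn3`

C9 is a ring carbon with no hydrogen, and it carries the unpaired electron. One ring neighbour of C9 bears an ether oxygen, and the next carbon round the ring bears fluorine. The other ring neighbour of C9 bears hydrogen. The ether oxygen is joined to a methylene group, which is joined to C6, the inner carbon of the double bond. C3 is the terminal methylene carbon of that bond.

What has to change between the two sides? C6-C9 forms, and no bond breaks. C3-C6 drops to a single bond, and C3 carries the unpaired electron in the product. What happens here is an attack of an aryl radical on an allyl group that closes a five-membered ring.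

How far apart are C6 and C9 at the saddle point, and what has become of the double bond there? The transition state has C6-C9 measuring 2.32 Å in the transition state, alongside C3-C6 measuring 1.34 Å in the transition structure. The reactant has a C3-C6 separation of 1.32 Å at the reactant end. The product has C6-C9 at 1.52 Å at the product end and C3-C6 measuring 1.48 Å at the path's product end.

How high is the climb? For the energies, counting starts at the starting minimum, in gas-phase free energy (298 K and 1 atm, low modes treated after Grimme). Behind the energies and structures stands a neural network potential named OrbMol v2. The calculation yields a 3.1 kcal/mol barrier for this step. One starting conformer lies behind the barrier.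

Where does the step finish? For the step as a whole, the computed value is a reaction energy that comes to -32.7 kcal/mol from the first minimum to the last. The potential was fitted to ωB97M-V with def2-TZVPD.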